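The question is which bonds change in the step `C[O:4][C@@H:7]1[C@@H]2CC[C@@H:9]21>>C[O+:4]=[C-:7]C1CC[CH2:9]1`, and where its barrier stands among the steps of its class. C9-H7 forms, C7-H7 breaks, C7-C9 breaks, and O4-C7 rises to a double bond. The steps of its class are taken from two public data sets and computed anew: those in which the same pattern of bonds between the same elements forms, breaks and changes in order.

The reactant, `C[O:4][C@@H:7]1[C@@H]2CC[C@@H:9]21`, is a bicyclic ether in which a three-membered carbocycle and a four-membered carbocycle share one carbon-carbon bond. C9 is one end of that shared bond, and an unlabelled methine carbon is the other end. C7 is the carbon bonded to both ends of the shared bond. C7 bears H7 and a methoxy group, attached through O4, whose methyl carbon is joined to O4 on the far side from C7. C9 bears one hydrogen and a methylene group of the four-membered ring. The two ring-fusion carbons and C7 are all drawn as stereocentres, and the reactant carries no formal charge.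

The bond from C7 to the unlabelled ring-fusion carbon stays in place, and the two methylene groups of the four-membered ring carry no changing bond. At the saddle point C7, C9 and H7 form a three-membered ring, and O4-C7 lies outside it.

The product, `C[O+:4]=[C-:7]C1CC[CH2:9]1`, is a carbene drawn with a positive formal charge on O4 and a negative formal charge on C7. The three-membered ring is gone and the four-membered ring remains as a cyclobutyl group. C7 now bears O4 and the cyclobutyl ring carbon and no hydrogen, and C9 has become a methylene carbon that bears the former H7.

Counted from the minimum at the reactant end of the path: electronic energies, gas phase, geometries from B3LYP-D3(BJ)/def2-SVP throughout. At M06-2X/def2-TZVP this step's barrier is 61.3 kcal/mol, at ωB97M-V/def2-TZVP 59.2 kcal/mol: a move by -2.1 kcal/mol. For that change the class's median is -0.8 kcal/mol over 223 steps computed alike; eight of ten lie between -2.2 kcal/mol and -0.2 kcal/mol; this step lies inside that span. In eight of ten or more of these steps the class's median, added to the barrier at M06-2X/def2-TZVP, gave the barrier at ωB97M-V/def2-TZVP to within 1.4 kcal/mol: on a next step of the class computed alike allow for that much. This step's own sum, 60.5 kcal/mol, misses its barrier at ωB97M-V/def2-TZVP by 1.3 kcal/mol: within the allowance; without the median added the miss is 2.1 kcal/mol; this step is one of the 223 steps counted.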